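Before any number is quoted, what do the drawn structures say? In `Br[C:2]#[N+:1][O-:7]` a bromine sits on C2, C2 is triply bonded to N1, and N1 carries the formal positive charge beside the negative O7. In `O=C1C=CC(=O)[CH:6]=[C:9]1F` the double bond C9-C6 lies in a six-membered ring between two carbonyl groups; C9 bears the fluorine and C6 a hydrogen. The other ring double bond has hydrogens only and stays as drawn. In the product `O=C1C=CC(=O)[C@@H:6]2[O:7][N:1]=[C:2](Br)[C@:9]12F` C2-C9 is a new bond and O7-C6 is a new bond. C2-N1 drops to a double bond, and C9-C6 drops to a single bond. At the saddle point the reacting atoms form a ring of five atoms.

How high is the barrier of this step? That question has to be sharpened before it can be answered: in which kind of energy, and counted from where? The convention comes first: what follows is electronic energy at ωB97M-V/def2-TZVP on geometries from B3LYP-D3(BJ)/def2-SVP in the gas phase wherever nothing else is named, with each barrier counted from the separated molecules. With that fixed, the saddle point stands at a barrier in electronic energy above the separated molecules at ωB97M-V/def2-TZVP//B3LYP-D3(BJ)/def2-SVP in the gas phase that comes to 11.2 kcal/mol.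

What does the kind of energy do to this figure? Zero-point energy is the vibrational energy that a molecule keeps even in its lowest vibrational state. With it included, the calculation yields a barrier in electronic energy with zero-point energy above the separated molecules at ωB97M-V/def2-TZVP//B3LYP-D3(BJ)/def2-SVP in the gas phase that comes to 11.5 kcal/mol. The next kind to ask for is the enthalpy, and here the result is a barrier in enthalpy above the separated molecules at ωB97M-V/def2-TZVP//B3LYP-D3(BJ)/def2-SVP in the gas phase that comes to 10.8 kcal/mol. How large is the step to free energy? At the level of the geometries, going from electronic energy to free energy (harmonic, 1 atm) at B3LYP-D3(BJ)/def2-SVP in the gas phase raises the barrier, counted from the separated molecules, by 12.9 kcal/mol. The harmonic treatment leads to a barrier in free energy (harmonic, 1 atm) above the separated molecules at ωB97M-V/def2-TZVP//B3LYP-D3(BJ)/def2-SVP in the gas phase that comes to 24.1 kcal/mol. Does the handling of the low modes matter for this zero? Treated after Grimme, they lead to a barrier in free energy (low modes after Grimme, 1 atm) above the separated molecules at ωB97M-V/def2-TZVP//B3LYP-D3(BJ)/def2-SVP in the gas phase that comes to 24.1 kcal/mol. And the standard state? Changing it while keeping the same treatment of the low modes leaves a barrier in free energy (low modes after Grimme, 1 M) above the separated molecules at ωB97M-V/def2-TZVP//B3LYP-D3(BJ)/def2-SVP in the gas phase that comes to 22.3 kcal/mol.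

The second thing to be known is the starting point of the count. The two partners form a complex on the way to the saddle point, and that complex is a zero of its own. Counted from there, the computed value is a barrier in electronic energy above the complex of the two partners at ωB97M-V/def2-TZVP//B3LYP-D3(BJ)/def2-SVP in the gas phase that comes to 17.0 kcal/mol. In free energy the same zero has a barrier in free energy (low modes after Grimme, 1 atm) above the complex of the two partners at ωB97M-V/def2-TZVP//B3LYP-D3(BJ)/def2-SVP in the gas phase that comes to 18.3 kcal/mol. How far apart do the two zeros lie at the level of the geometries? There, counted from the complex of the two partners the barrier in electronic energy at B3LYP-D3(BJ)/def2-SVP in the gas phase is 7.8 kcal/mol higher than counted from the separated molecules. The depth of the complex is no sharp number here: in a double-zeta basis close partners borrow each other's basis functions, and that lowers both the complex and the transition state by a few kcal/mol against the separated molecules.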